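In `FC(F)(F)c1cccc([N:1]=[N+:3]=[N-:8])c1.COC(=O)[C:2]#[N:7]>>COC(=O)[c:2]1[n:1](-c2cccc(C(F)(F)F)c2)[n:3][n:8][n:7]1` the bonds to make are N1-C2 and N8-N7. Nothing is drawn as breaking: the links N3-N8 and C2-N7 stay in the product as ring bonds.

As drawn, from left to right, this step is a 1,3-dipolar cycloaddition of an organic azide to a nitrile.

Partner A is `[N-:8]=[N+:3]=[N:1]c1cccc(C(F)(F)F)c1`, which bears N1, N3 and N8, and partner B is `COC(=O)[C:2]#[N:7]`, which bears C2 and N7.

Look at what sits on the reacting atoms. N1 carries the benzene ring with its trifluoromethyl group, and C2 carries the ester group. N8, the end nitrogen of partner A, has no substituent, and N7 has none either. The product holds a five-membered ring of four nitrogens and one carbon.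

That leaves plain questions for anyone planning to make this ring. Do the new bonds come in one stage, or is there something to isolate on the way? How far have they got at the top of the path? Which partner gives up electrons? And what does the step cost?

Along the path the bonds change in one stage. At the saddle point the optimised structure has 1.91 Å for N1-C2 and 2.07 Å for N8-N7 at the transition state. Set those beside the finished ring, with an N1-C2 distance of 1.36 Å at the product end of the path and an N8-N7 distance of 1.34 Å.

The charges are IAO charges and the bond orders are of Wiberg's kind, in the IAO basis, at B3LYP-D3(BJ)/def2-SVP. The bond order of N1-C2 at the transition state, 0.41, and that of N8-N7, 0.38, are about the same. The two links that stay in the ring stand at a bond order of 2.14 for N3-N8 at the transition state and a bond order of 2.44 for C2-N7. How far along does that put the step? The two forming bonds have made 31% of their change in bond order on average, and the saddle point is early.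

What is the motion across the top? The structure has a single imaginary frequency of 457i cm-1. In that mode, N1-C2 makes up 66% of the stretching of the two forming bonds in the imaginary mode, and N8-N7 makes up 34% of the stretching of the two forming bonds in the imaginary mode.

Which way do the electrons run? The orbitals frame the question: the gap from the HOMO of partner B to the LUMO of partner A at B3LYP-D3(BJ)/def2-SVP, 7.3 eV, is larger than the gap from the HOMO of partner A to the LUMO of partner B at B3LYP-D3(BJ)/def2-SVP, 4.7 eV. At the saddle point itself, partner A has given up 0.08 e of charge at the transition state, and partner B has taken up 0.08 e of charge at the transition state.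

Now for the cost, and for where the step ends. Unless something else is named, an energy here is a free energy (harmonic, 1 M) at ωB97M-V/def2-TZVP on geometries from B3LYP-D3(BJ)/def2-SVP in the gas phase, and a barrier is counted from the complex of the two partners. The climb comes out as a barrier in free energy (harmonic, 1 M) above the complex of the two partners at ωB97M-V/def2-TZVP//B3LYP-D3(BJ)/def2-SVP in the gas phase that comes to 30.6 kcal/mol. The step closes with a reaction energy in free energy (harmonic, 1 M) between the minima at the two ends of the path at ωB97M-V/def2-TZVP//B3LYP-D3(BJ)/def2-SVP in the gas phase that comes to -21.7 kcal/mol.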